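On seeing `CC(=O)[CH:8]=[N+:1]=[N-:9].C[C:4]#[C:7]C1OCCO1>>CC(=O)[C@H:8]1[N:1]=[N:9][C:7](C2OCCO2)=[C:4]1C`, the first thought was that the acetyl group on C8 should pull electron density out of the diazo unit.

As drawn, from left to right, this step is a 1,3-dipolar cycloaddition of a diazo compound to an alkyne.

Here partner A is `CC(=O)[CH:8]=[N+:1]=[N-:9]`, which bears N1, C8 and N9, and partner B is `C[C:4]#[C:7]C1OCCO1`, which bears C4 and C7. C8 carries a hydrogen and the acetyl group, N1 is the middle nitrogen and N9 the end one. On the other side of the triple bond, C4 carries the methyl group and C7 carries the acetal ring. C8-C4 and N9-C7 are the two bonds that form, and the new ring of the product holds the five atoms C8, N1, N9, C7 and C4. C8-N1 drops to a single bond. N1 and N9 end up joined by a double bond, and so do C4 and C7.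

The forecaster reasoned that the methyl group and the acetal would both be mild donors, mistakenly in the case of the acetal, whose oxygens make it mildly electron-withdrawing by induction. From that premise it concluded that partner B would be neutral to slightly rich in electrons. It expected the main orbital interaction to pair the filled pi orbital of partner B with the empty orbital of partner A. It expected C8 to be the most strongly polarized end of the diazo unit, and it expected C8-C4 to be the tighter contact at the transition state. N9-C7 should be noticeably longer. The forecaster mistakenly argued that nitrogen would bind carbon at a greater distance, though C-N bonds are normally shorter than C-C bonds, and it judged the acetal-bearing C7 the harder alkyne carbon to reach.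

For the height of the climb, the forecaster reasoned that the linear triple bond would have to bend on the way to the ring. It thought that the groups on both alkyne carbons would get in the way of the approach. It also expected an internal alkyne with no activating acceptor to have a higher barrier still. The forecaster pictured a central transition state.

The calculation now has to settle three things: the two distances across the new contacts, the look of the saddle point, and the height of the climb. The saddle point carries a single imaginary frequency of 447i cm-1, and along the path the bonds change in one stage.

At the carbon end, the optimised structure has a C8-C4 distance of 2.28 Å at the transition state.

The forecast of 2.25 Å for C8-C4 proved 0.03 Å too short, which counts as a hit.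

At the nitrogen end, the same structure has an N9-C7 distance of 2.18 Å.

The forecast of 2.50 Å for N9-C7 proved 0.32 Å too long.

For scale, the finished ring has a C8-C4 distance of 1.50 Å at the product end of the path and an N9-C7 distance of 1.43 Å.

The charges are IAO charges and the bond orders are of Wiberg's kind, in the IAO basis, at B3LYP-D3(BJ)/def2-SVP.

How far have the bonds come at the saddle point? The two new contacts show C8-C4 with a bond order of 0.29 at the transition state and N9-C7 with a bond order of 0.31. The bonds of the starting molecules show C8-N1 with a bond order of 1.25, C4-C7 with a bond order of 2.43 and N1-N9 with a bond order of 2.27. Put as progress, C8-C4 has covered 29% of the way to its product bond order, and N9-C7 has covered 28% of the way to its product bond order.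

The two forming bonds have made 29% of their change in bond order on average.

The blind forecast that the transition state would be central does not hold: this is an early transition state.

That leaves the energy of the step. For the energies, unless the sentence names something else, read every energy as electronic energy with zero-point energy at ωB97M-V/def2-TZVP on geometries from B3LYP-D3(BJ)/def2-SVP in the gas phase and every barrier as measured from the complex of the two partners.

Over the whole step, the calculation has a -39.9 kcal/mol reaction energy between the minima at the two ends of the path, in electronic energy with zero-point energy at ωB97M-V/def2-TZVP//B3LYP-D3(BJ)/def2-SVP in the gas phase.

Reaching the transition state takes a 25.4 kcal/mol barrier above the complex of the two partners, in electronic energy with zero-point energy at ωB97M-V/def2-TZVP//B3LYP-D3(BJ)/def2-SVP in the gas phase.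

The blind forecast of 22.0 kcal/mol for the barrier in electronic energy with zero-point energy above the complex of the two partners at ωB97M-V/def2-TZVP//B3LYP-D3(BJ)/def2-SVP in the gas phase proved 3.4 kcal/mol too low.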